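What the forecaster had before it was the drawn reaction, `N#C[C:8]#[N+:6][O-:3].O=C[C:2](Br)=[CH2:9]>>N#C[C:8]1=[N:6][O:3][CH2:9][C@@:2]1(Br)C=O`, the list of bonds that change, and the level and medium of the calculation to come. It had no energy, no distance and no bond order. The naming can be fixed at once: partner A is `N#C[C:8]#[N+:6][O-:3]`, which bears O3, N6 and C8, and partner B is `[CH2:9]=[C:2](Br)C=O`, which bears C2 and C9. As drawn, C8 carries a cyano group, and C2 carries both a bromine atom and a formyl group, while C9 is a methylene end. C8-C2 forms and O3-C9 forms, so a five-membered ring closes in the product, made of C8, N6, O3, C9 and C2.

The forecaster reasoned that the cyano group on C8 would make its molecule a reactive one. It thought that the formyl group and the bromine would pull the orbitals of the alkene down as well, so that the pairing should not be the ideal complementary one. It also expected some penalty for bringing C8 onto the carbon that already bears two substituents. From these considerations the forecaster concluded that the barrier should be neither very small nor very large. On geometry, the forecaster argued that the substitution at C2 should keep the carbon-carbon contact long. It expected the carbon-oxygen contact to be longer still, since it thought this bond to be the usual laggard in additions of this kind. With both contacts long, the forecaster pictured a saddle point that would come early, with both molecules only slightly distorted.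

The geometry comes before the energies. In the optimised saddle point the reacting atoms form a ring of five atoms, with the formyl group s-cis to the C2-C9 double bond, and the carbon-carbon contact appears as a C8-C2 distance of 2.25 Å at the transition state. For this contact, the forecast of 2.22 Å for C8-C2 is 0.03 Å shorter than the calculated value and counts as a hit. On the other side of the ring the structure has an O3-C9 distance of 2.16 Å. The forecast of 2.32 Å for O3-C9 is 0.16 Å longer than the calculated value. The guess that the carbon-oxygen contact would be longer than the carbon-carbon contact did not hold. For reference, the closed ring shows a C8-C2 distance of 1.51 Å at the product end of the path and an O3-C9 distance of 1.45 Å.

How far the bonding has come at that point is a question for the bond orders, and a convention is needed: the charges are IAO charges and the bond orders are of Wiberg's kind, in the IAO basis, at B3LYP-D3(BJ)/def2-SVP. By that measure C8-C2 has made 27% of its change in bond order at the transition state, and O3-C9 has made 31% of its change in bond order. Within the two molecules, the analysis finds C2-C9 with a bond order of 1.55 and C8-N6 with a bond order of 2.00. The exchange of charge between them is also on hand: partner A has taken up 0.03 e of charge at the transition state. Regarding the position of the saddle point on the path, the blind forecast that the transition state would be early holds: the saddle point is early.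

There remains the height of the saddle point. The convention for the energies is this: the level is ωB97M-V/def2-TZVP//B3LYP-D3(BJ)/def2-SVP in the gas phase and the energies are given in electronic energy with zero-point energy, unless something else is named; a barrier is counted from the separated molecules. The overall change from the two molecules to the ring is a -43.4 kcal/mol reaction energy in electronic energy with zero-point energy between the separate, relaxed molecules of the two sides at ωB97M-V/def2-TZVP//B3LYP-D3(BJ)/def2-SVP in the gas phase. The barrier depends on the functional used for the energy, and two of the alternatives mark the range. One calculation yields a barrier of 11.9 kcal/mol in electronic energy with zero-point energy above the separated molecules at B3LYP-D3(BJ)/def2-SVP in the gas phase. Another yields a barrier of 18.4 kcal/mol in electronic energy with zero-point energy above the separated molecules at ωB97X-D/def2-TZVP//B3LYP-D3(BJ)/def2-SVP in the gas phase. The reference treatment arrives at a barrier of 15.2 kcal/mol in electronic energy with zero-point energy above the separated molecules at ωB97M-V/def2-TZVP//B3LYP-D3(BJ)/def2-SVP in the gas phase. Against that value, the blind forecast of 13.5 kcal/mol for the barrier in electronic energy with zero-point energy above the separated molecules at ωB97M-V/def2-TZVP//B3LYP-D3(BJ)/def2-SVP in the gas phase lies 1.7 kcal/mol under the calculated value and counts as a hit.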